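`C[C:4](C)([CH:7]=O)[C:3](C)(C)[NH2:2]`

The bonds that have to be made and broken lie among the labelled atoms N2, C3, C4 and C7 of this reaction: `C[C:4](C)([CH:7]=O)[C:3](C)(C)[NH2:2]>>C[C:4](C)=[C:3](C)C.O=[CH:7][NH2:2]`. This step is classed by the bonds that change in it: a carbon-nitrogen bond forms, a carbon-carbon bond breaks, a carbon-nitrogen bond breaks and a carbon-carbon single bond becomes a double bond; the other members are steps that start from one molecule, taken from two public data sets and computed anew, that share this pattern. The class takes in which changing bonds share an atom and leaves out all else in a structure; in size the members go up to 10 non-hydrogen atoms.

The reactant `C[C:3](C)([NH2:2])[C:4](C)(C)[CH:7]=O` is an open-chain amino aldehyde of nine non-hydrogen atoms, built on the C3-C4 single bond. C3 bears the amino group, through N2, and two methyl groups. C4 bears two methyl groups and the formyl group, whose carbon is C7, with one hydrogen and a double bond to oxygen. Neither C3 nor C4 carries a hydrogen. N2 carries two hydrogens. The drawn chain between the amino nitrogen and the formyl carbon runs N2, C3, C4, C7, and N2 and C7 stand on neighbouring carbons. In this step the new N2-C7 bond forms, joining that nitrogen to that carbon. C4-C7 breaks, C3-N2 breaks, and C3-C4 rises to a double bond. At the saddle point the reacting atoms N2, C3, C4 and C7 form a ring of four atoms. One molecule gives two: tetramethylethene `CC(C)=C(C)C`, in which the new double bond joins two carbons that each bear two methyl groups, and formamide `[NH2:2][CH:7]=O`, in which C7 now bears N2, its oxygen and one hydrogen.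

B3LYP-D3(BJ)/def2-SVP for energies, geometries and harmonic frequencies alike, an ideal gas at 298.15 K and 1 atm; in this class one molecule passes through the saddle point, and barriers count from the minimum at the reactant end of the path. Three terms lead from the electronic barrier to the free energy of activation: zero-point energy, thermal enthalpy, and minus the temperature times the entropy, each as a change. This step's barrier goes from 50.3 kcal/mol in electronic energy to 48.5 kcal/mol in free energy: by -1.8 kcal/mol. 387 steps of the class are counted: their median correction is -1.9 kcal/mol, and four of five run from -3.4 kcal/mol to -0.8 kcal/mol; this step's correction lies inside that range. To estimate a further step of this class, take 1.9 kcal/mol off its electronic barrier and expect to be within 1.5 kcal/mol, as for at least four in five counted steps. Here: 48.4 kcal/mol with the median correction, 48.5 kcal/mol by the calculation: 0.1 kcal/mol apart, inside the margin.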